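`COC[N:2]=[N+:5]=[N-:7].C/[CH:3]=[CH:8]\[N+](=O)[O-]`

The ring in which the bonds change is the ring of five atoms, N2, N5, N7, C3 and C8, that the reacting atoms form at the saddle point of `COC[N:2]=[N+:5]=[N-:7].C/[CH:3]=[CH:8]\[N+](=O)[O-]>>COC[N:2]1[N:5]=[N:7][C@H:3](C)[C@@H:8]1[N+](=O)[O-]`. Read from the left, N2 is the azide nitrogen that carries the methoxymethyl group, N5 is the central nitrogen and N7 the terminal one. In the alkene, C3 carries the methyl group and C8 the nitro group. The product as drawn joins N2 to C8 and N7 to C3, so two bonds form, N2-C8 and N7-C3, and a ring closes that holds the three nitrogens and both alkene carbons. In the drawing, C8-C3 drops to a single bond, and N2-N5 drops to a single bond. As drawn, from left to right, this step is a 1,3-dipolar cycloaddition of an azide to an alkene.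

The saddle point and the minima on both sides were optimised at B3LYP-D3(BJ)/def2-SVP, the geometry's own level. Two further levels, B3LYP/6-31G(d) and PBE0-D3(BJ)/def2-SVP, enter as single points on those geometries. The structures alone leave three questions open. How high is the barrier at each of these levels? What energy separates the two sides of the step? And by how much does the barrier at each single-point level differ from the barrier at the geometry's own level? Unless the sentence names something else, read every energy as electronic energy at B3LYP-D3(BJ)/def2-SVP in the gas phase and every barrier as measured from the separated molecules.

The path from the azide and the alkene to the saddle point presents a 13.3 kcal/mol barrier above the separated molecules, in electronic energy at B3LYP-D3(BJ)/def2-SVP in the gas phase. Among the single points, the calculation gives a 20.7 kcal/mol barrier above the separated molecules, in electronic energy at B3LYP/6-31G(d)//B3LYP-D3(BJ)/def2-SVP in the gas phase. The remaining single point presents a 12.6 kcal/mol barrier above the separated molecules, in electronic energy at PBE0-D3(BJ)/def2-SVP//B3LYP-D3(BJ)/def2-SVP in the gas phase.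

Now the reaction energies, which compare the azide and the alkene with the product as drawn. The optimised minima yield a reaction energy that comes to -32.3 kcal/mol between the separate, relaxed molecules of the two sides, in electronic energy at B3LYP-D3(BJ)/def2-SVP in the gas phase. The first single point returns a reaction energy that comes to -24.7 kcal/mol between the separate, relaxed molecules of the two sides, in electronic energy at B3LYP/6-31G(d)//B3LYP-D3(BJ)/def2-SVP in the gas phase. The second single point returns a reaction energy that comes to -39.9 kcal/mol between the separate, relaxed molecules of the two sides, in electronic energy at PBE0-D3(BJ)/def2-SVP//B3LYP-D3(BJ)/def2-SVP in the gas phase.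

How do the barriers from the single points stand beside the barrier of the geometry's own level? For the first of them, with B3LYP-D3(BJ)/def2-SVP as the reference, B3LYP/6-31G(d)//B3LYP-D3(BJ)/def2-SVP gives a barrier, counted from the separated molecules, that is 7.4 kcal/mol higher, in electronic energy in the gas phase. For the second, with B3LYP-D3(BJ)/def2-SVP as the reference, PBE0-D3(BJ)/def2-SVP//B3LYP-D3(BJ)/def2-SVP moves the barrier, counted from the separated molecules, by no more than 0.7 kcal/mol, in electronic energy in the gas phase: the two values count as about the same.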